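How high is the barrier of the step `C/[CH:6]=[N+:7](/C)[O-:1].C1COC(C[C:4]#[CH:3])O1>>C[C@@H:6]1[N:7](C)[O:1][C:4](CC2OCCO2)=[CH:3]1`, and what does that barrier come to in each kind of energy?

In the first reactant, C6 carries a methyl group and a hydrogen, N7 carries a methyl group and the positive charge, and O1 carries the negative charge. In the second reactant, C3 is the terminal alkyne carbon with its hydrogen. C4 carries a methylene group, and that group leads on to a five-membered ring with two oxygen atoms. C6-C3 and O1-C4 form. C6-N7 drops to a single bond, and C3-C4 drops to a double bond. The step drawn here, read from left to right, is a 1,3-dipolar cycloaddition of a nitrone to an alkyne.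

The forecaster reasoned that the alkyne was essentially unactivated. The forecaster argued that the partners were poorly matched because the alkyne had no electron-withdrawing group to lower the frontier gap. It expected the bending of both alkyne substituents out of line to cost distortion energy. It expected favorable electrostatics between O1 and C4 to give some help. For the reaction energy, the forecaster reasoned that two new sigma bonds replaced two pi bonds. It expected the weak nitrogen-oxygen single bond and the lost delocalization of the nitrone to offset some of that gain.

For the numbers, the level is ωB97M-V/def2-TZVP//B3LYP-D3(BJ)/def2-SVP in the gas phase, the energies are given in electronic energy and a barrier is counted from the separated molecules, unless something else is named. The calculation finds a barrier that comes to 13.6 kcal/mol above the separated molecules, in electronic energy at ωB97M-V/def2-TZVP//B3LYP-D3(BJ)/def2-SVP in the gas phase. Concerning the height of the saddle point, the blind forecast of 18.0 kcal/mol for the barrier in electronic energy above the separated molecules at ωB97M-V/def2-TZVP//B3LYP-D3(BJ)/def2-SVP in the gas phase lies 4.4 kcal/mol over the calculated value.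

The same saddle point can be quoted in other kinds of energy. The next rung is a barrier that comes to 15.2 kcal/mol above the separated molecules, in electronic energy with zero-point energy at ωB97M-V/def2-TZVP//B3LYP-D3(BJ)/def2-SVP in the gas phase. After that stands a barrier that comes to 14.5 kcal/mol above the separated molecules, in enthalpy at ωB97M-V/def2-TZVP//B3LYP-D3(BJ)/def2-SVP in the gas phase. The ladder then reaches a barrier that comes to 28.7 kcal/mol above the separated molecules, in free energy (harmonic, 1 atm) at ωB97M-V/def2-TZVP//B3LYP-D3(BJ)/def2-SVP in the gas phase.

The treatment of low modes after Grimme places each vibration's entropy between that of a harmonic oscillator and that of a free rotor, the softer the vibration the closer to the rotor, and it leaves zero-point energy and enthalpy harmonic. This treatment gives a barrier that comes to 29.2 kcal/mol above the separated molecules, in free energy (low modes after Grimme, 1 atm) at ωB97M-V/def2-TZVP//B3LYP-D3(BJ)/def2-SVP in the gas phase.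

The standard state is the remaining choice. A change of standard state brings a barrier that comes to 26.8 kcal/mol above the separated molecules, in free energy (harmonic, 1 M) at ωB97M-V/def2-TZVP//B3LYP-D3(BJ)/def2-SVP in the gas phase. The same change, applied to the low-mode treatment, brings a barrier that comes to 27.3 kcal/mol above the separated molecules, in free energy (low modes after Grimme, 1 M) at ωB97M-V/def2-TZVP//B3LYP-D3(BJ)/def2-SVP in the gas phase.

What remains is where the step leads. The path ends with a -40.6 kcal/mol reaction energy between the minima at the two ends of the path, in electronic energy at ωB97M-V/def2-TZVP//B3LYP-D3(BJ)/def2-SVP in the gas phase. The same minima also carry a -36.4 kcal/mol reaction energy between the minima at the two ends of the path, in electronic energy at B3LYP-D3(BJ)/def2-SVP in the gas phase. The two sides as separate molecules have a -50.1 kcal/mol reaction energy between the separate, relaxed molecules of the two sides, in electronic energy at ωB97M-V/def2-TZVP//B3LYP-D3(BJ)/def2-SVP in the gas phase. The blind forecast of -41.0 kcal/mol for the reaction energy in electronic energy between the separate, relaxed molecules of the two sides at ωB97M-V/def2-TZVP//B3LYP-D3(BJ)/def2-SVP in the gas phase lies 9.1 kcal/mol over the calculated value.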